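Two bonds have to be made in `C/[N+:7]([CH2-:2])=[CH:3]\C.C[C:5]#[C:8]C1OCCO1>>C[N:7]1[CH2:2][C:5](C)=[C:8](C2OCCO2)[C@@H:3]1C`: C3-C8 and C2-C5. None has to be broken outright. As drawn, from left to right, this step is a 1,3-dipolar cycloaddition of an azomethine ylide to an alkyne.

In `[CH2-:2]/[N+:7](C)=[CH:3]/C` the nitrogen N7 carries a methyl group and stands between the methylene end C2 and C3, which bears a methyl group of its own. In `C[C:5]#[C:8]C1OCCO1` the triple bond joins C5, which bears a methyl group, to C8, which bears the dioxolane ring. On the way to `C[C:5]1=[C:8](C2OCCO2)[C@H:3](C)[N:7](C)[CH2:2]1`, C3-N7 drops to a single bond, and C8-C5 drops from a triple to a double bond. The product then holds a new five-membered ring of N7, C2, C5, C8 and C3.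

At the saddle point the reacting atoms form a ring of five atoms. That saddle point and the minima on both sides were optimised at B3LYP-D3(BJ)/def2-SVP in gas phase, and every other level named below is a single point on those structures. How high does the saddle point stand above the complex, and how far does that number differ from one level to another? What energy separates the two ends of the path? Here the level is B3LYP-D3(BJ)/def2-SVP in the gas phase, energies are told in electronic energy and a barrier is measured from the complex of the two partners, save where something else is named.

Take the levels one at a time. With the basis set kept, set against B3LYP-D3(BJ)/def2-SVP, B3LYP/def2-SVP//B3LYP-D3(BJ)/def2-SVP raises the barrier, counted from the complex of the two partners, by 1.8 kcal/mol; both barriers are in electronic energy in the gas phase. With the basis set changed and the rest of the level kept, set against B3LYP-D3(BJ)/def2-SVP, B3LYP-D3(BJ)/6-31G(d)//B3LYP-D3(BJ)/def2-SVP moves the barrier, counted from the complex of the two partners, by 0.5 kcal/mol: the two values count as about the same; both barriers are in electronic energy in the gas phase. For the other basis set, set against B3LYP-D3(BJ)/def2-SVP, B3LYP-D3(BJ)/def2-TZVP//B3LYP-D3(BJ)/def2-SVP moves the barrier, counted from the complex of the two partners, by 0.9 kcal/mol: the two values count as about the same; both barriers are in electronic energy in the gas phase. Two further functionals remain, both on the basis set of the geometry's own level. For the first of them, set against B3LYP-D3(BJ)/def2-SVP, PBE0-D3(BJ)/def2-SVP//B3LYP-D3(BJ)/def2-SVP moves the barrier, counted from the complex of the two partners, by 0.8 kcal/mol: the two values count as about the same; both barriers are in electronic energy in the gas phase. For the second, set against B3LYP-D3(BJ)/def2-SVP, ωB97X-D/def2-SVP//B3LYP-D3(BJ)/def2-SVP raises the barrier, counted from the complex of the two partners, by 1.2 kcal/mol; both barriers are in electronic energy in the gas phase.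

For the height of the saddle point itself, keeping the structures of the saddle point and of the minima on both sides as B3LYP-D3(BJ)/def2-SVP gave them, the barrier in electronic energy above the complex of the two partners in the gas phase is 1.1 kcal/mol at B3LYP-D3(BJ)/def2-SVP, 2.9 kcal/mol at B3LYP/def2-SVP, 0.6 kcal/mol at B3LYP-D3(BJ)/6-31G(d), 2.0 kcal/mol at B3LYP-D3(BJ)/def2-TZVP, 0.3 kcal/mol at PBE0-D3(BJ)/def2-SVP and 2.3 kcal/mol at ωB97X-D/def2-SVP.

The remaining question concerns the closed ring at the other end of the path, and the same six levels can be put to it in the same order. The step carries a reaction energy that comes to -78.3 kcal/mol between the minima at the two ends of the path, in electronic energy at B3LYP-D3(BJ)/def2-SVP in the gas phase. Next stands a reaction energy that comes to -74.9 kcal/mol between the minima at the two ends of the path, in electronic energy at B3LYP/def2-SVP//B3LYP-D3(BJ)/def2-SVP in the gas phase. The two other basis sets bring a reaction energy that comes to -81.2 kcal/mol between the minima at the two ends of the path, in electronic energy at B3LYP-D3(BJ)/6-31G(d)//B3LYP-D3(BJ)/def2-SVP in the gas phase and a reaction energy that comes to -72.4 kcal/mol between the minima at the two ends of the path, in electronic energy at B3LYP-D3(BJ)/def2-TZVP//B3LYP-D3(BJ)/def2-SVP in the gas phase. The two further functionals close the series with a reaction energy that comes to -88.6 kcal/mol between the minima at the two ends of the path, in electronic energy at PBE0-D3(BJ)/def2-SVP//B3LYP-D3(BJ)/def2-SVP in the gas phase and a reaction energy that comes to -87.8 kcal/mol between the minima at the two ends of the path, in electronic energy at ωB97X-D/def2-SVP//B3LYP-D3(BJ)/def2-SVP in the gas phase.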